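How far along its path does the saddle point of this step lie, and does the step go with the rest of its class?

Let us take this slowly, and start with the groups that sit on and next to the reacting atoms in the reaction as drawn: `COC[C:4](=[O:2])[CH:10]=[C:8]=[O:1].C[C:5]#[C:3]C>>COC[c:4]1[o:2][c:5](C)[c:3](C)[c:8](=[O:1])[cH:10]1`. As drawn, from left to right, this step is a [4+2] cycloaddition of an alpha-oxoketene with an alkyne to a 4H-pyran-4-one.

Take the oxoketene `COC[C:4](=[O:2])[CH:10]=[C:8]=[O:1]` from its carbonyl end. C4 is the carbonyl carbon, double-bonded to O2, and it carries a methoxymethyl group: a methylene joined to C4, with the methoxy oxygen on that methylene. The ether oxygen therefore stands one carbon away from C4. C10 is the next atom along the chain. It bears one hydrogen and no other group, and it links C4 to C8. C8 is the ketene carbon, double-bonded to C10 on one side and to O1 on the other, and it carries no substituent. The four atoms O2, C4, C10 and C8 make an open chain, with O2 at one end and C8 at the other.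

The partner `C[C:5]#[C:3]C` is a symmetrical alkyne. C5 and C3 are joined by the triple bond, and each of them carries one methyl group. As drawn, the two alkyne carbons are alike, and the labels tell them apart by what they meet: C5 meets O2, and C3 meets C8.

Now the bonds. Two bonds form, O2-C5 and C8-C3. They close the six-membered ring of the product `COC[c:4]1[cH:10][c:8](=[O:1])[c:3](C)[c:5](C)[o:2]1`, made up of O2, C4, C10, C8, C3 and C5. Within that ring, O2-C4 drops to a single bond. C10-C8 drops to a single bond as well. C4-C10 gains double-bond character. C5-C3, triple in the alkyne, drops to a double bond. C8-O1 is drawn double on both sides of the arrow.

The groups stay where they were. The methoxymethyl group is on C4, next to O2, and one methyl group is on C5, on the other side of O2. The second methyl group is on C3, next to C8, which holds O1 as the ring carbonyl. C10 keeps its hydrogen, between C4 and C8.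

How far a bond has come means the share that it has made of its change in Wiberg bond order between the path's two ends; energies are electronic, at B3LYP-D3(BJ)/def2-SVP, in the gas phase, counted from the complex of the two partners. The barrier comes to 21.9 kcal/mol, the reaction energy to -51.9 kcal/mol. The saddle point has O2-C5 at 2.35 Å (bond order 0.12) and C8-C3 at 1.95 Å (bond order 0.43). On the mean the two forming bonds have come 26% of their way at the saddle point; the 286 steps of its class computed alike show a median of 24%, eight of ten between 15% and 27%: this step lies at the upper edge of that span, within a point of its end. Cut in two at their median reaction energy, -58.4 kcal/mol, these steps part so: the more downhill half has its saddle points at a median of 23%, the other half at 25%: in this class the bonds have come less far at the saddle points of the more downhill steps; this step is of the less downhill half. Beside two other classes computed alike, from the most downhill on, each with its median reaction energy and the median of how far the bonds have come at its saddle points: this step's own class, 286 steps: -58.4 kcal/mol, 24%; 47 steps of the kind an uncatalysed four-centre hydrosilylation of an imine: -28.6 kcal/mol, 46%; 77 steps of the kind a 1,5-electrocyclisation of a vinyldiazo compound to a 3H-pyrazole: -3.9 kcal/mol, 41%. Over the steps of this step's class the bond in O2-C5's place is the further along at the saddle point in 0 of every 100, the one in C8-C3's place in 66; in 34 the two are level or no call can be made; in this step C8-C3 is the further along. On a next step of this step's class allow for 9 points to either side of the class's median: eight of ten or more of its steps lie within that; less far the more downhill that next step is. At the more reliable ωB97M-V/def2-TZVP the median reaction energy for the 1,5-electrocyclisation of a vinyldiazo compound to a 3H-pyrazole would be about -11 kcal/mol in place of -3.9 kcal/mol.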